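`[CH:1]#[N+:3][O-:4].C[C:2](C)=[CH2:7]>>C[C:2]1(C)[CH:1]=[N:3][O:4][CH2:7]1`

`Br[C:1]#[N+:3][O-:4].C[C:2](C)=[CH2:7]>>C[C:2]1(C)[C:1](Br)=[N:3][O:4][CH2:7]1`

Taken from left to right as drawn, the one reaction is a 1,3-dipolar cycloaddition of a nitrile oxide to an alkene and so is the other.

One group changes between the two: the hydrogen member has a hydrogen on C1 where the bromo member has a bromine. The left-hand side of each reaction holds two molecules: the nitrile oxide, a chain of C1, N3 and O4 with formal charges on N3 and O4, and the alkene, whose C2 carries two methyl groups and is doubly bonded to the methylene carbon C7. The right-hand side holds one molecule, a five-membered ring running C1, C2, C7, O4, N3, with no formal charges. Two bonds are new there, C1-C2 and O4-C7. No link between two atoms is gone. C2-C7 drops to a single bond, and C1-N3 drops to a double bond. On both sides the hydrogen or bromine sits directly on C1, an atom whose bonds change.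

A reaction energy is, for both members, the difference between the separate, relaxed molecules of the two sides, left-hand side subtracted from right-hand side; neither the kind of energy nor the level changes: each number is an electronic reaction energy at B3LYP-D3(BJ)/def2-SVP; reaction energies are ranked with their signs, the more negative being the lower, and not ranked at 1.0 kcal/mol or less apart; structures are not part of the comparison: reactants and products are the gas-phase ones in both media.

The hydrogen member has a reaction energy of -39.8 kcal/mol in the gas phase, the bromo member one of -49.1 kcal/mol: a difference of 9.3 kcal/mol, and the bromo member lies lower.

In a conductor-like polarizable continuum model of toluene the reaction energy of the hydrogen member is -40.1 kcal/mol and that of the bromo member -49.7 kcal/mol; the bromo member's reaction energy is the lower of the two, by 9.6 kcal/mol.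

The difference, the bromo member's reaction energy less the hydrogen member's, is what a formal exchange would cost or give: the bromo member's reaction forwards together with the hydrogen member's backwards.

The shifts from the gas phase to the conductor-like model of toluene are -0.3 kcal/mol (the hydrogen member) and -0.6 kcal/mol (the bromo member); the difference reads -9.3 kcal/mol in the gas phase and -9.6 kcal/mol in the conductor-like model of toluene and so changes by 0.3 kcal/mol.

For 865 pairs from 961 reactions of the class, a pair's difference changes by a median of 0.3 kcal/mol, against 0.4 kcal/mol for a reaction energy alone, both as sizes; in eight pairs out of ten the change is 0.7 kcal/mol or less; for the 624 pairs that can be ranked in the gas phase, the ranking in the conductor-like model of toluene is the same in 589, reversed in none and too close to call in 35; that count includes this pair.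

Given a further pair from this class, the difference in the gas phase is kept as the estimate in the conductor-like model of toluene, with 0.7 kcal/mol either way covering eight cases out of ten; in 589 of the 624 ranked pairs the lower member stays the same; the 0.3 kcal/mol of a difference compares with 0.4 kcal/mol for a reaction energy on its own: larger, though not double; what is measured is the change of medium, not the error of the continuum model.

In this pair the difference changes by 0.3 kcal/mol, within the rule's 0.7 kcal/mol; and the bromo member keeps the lower reaction energy from the gas phase to the conductor-like model of toluene.

How often such an estimate holds was counted on some computed cases of the class; for further cases it may hold less often.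

With the geometries unchanged, a better level, ωB97M-V/def2-TZVP, gives gas-phase reaction energies of -46.2 kcal/mol for the hydrogen member and -56.6 kcal/mol for the bromo member.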